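I start at the reactant end, with the ring. The whole step as drawn is `O=[c:4]1[o:3][c:5](-c2cccc(Cl)c2)[n:7][s:2]1>>O=[C:4]=[O:3].Clc1cccc([C:5]#[N+:7][S-:2])c1`. I read the left side atom by atom. The ring has five members: S2, C4, O3, C5 and N7. C4 is a carbonyl carbon, bonded to S2 and O3, and it carries an oxygen outside the ring. C5 is bonded to O3 and N7. It also carries a benzene ring, and that benzene ring has a chlorine meta to C5. N7 links C5 to S2. That settles the left side.

Now the right side. I see two species. C4 and O3 belong to carbon dioxide, along with the oxygen from outside the ring. C5, N7 and S2 form a chain on the benzene ring, with a triple bond between C5 and N7, a plus charge on N7 and a minus charge on S2.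

As drawn, from left to right, this step is a loss of carbon dioxide from a 1,3,4-oxathiazol-2-one to a nitrile sulfide.

I compare the two sides bond by bond. C5-O3 breaks. S2-C4 breaks. So the ring opens at two places and gives two molecules. These are the two bonds I will watch.

Numbers come next, so I fix the terms. What follows is electronic energy at B3LYP-D3(BJ)/def2-SVP in the gas phase wherever nothing else is named, with each barrier counted from the minimum at the reactant end of the path. By bond order is meant the Wiberg bond order in the IAO basis, by charge the IAO charge.

I take C5-O3 and S2-C4 now, at the opening of the stretch. 2% into the stretch of the path in which the bonds change, the electronic energy at B3LYP-D3(BJ)/def2-SVP in the gas phase stands at 5.9 kcal/mol above the minimum at the reactant end of the path; C5-O3 is 1.45 Å long (bond order 0.96), S2-C4 is 1.86 Å long (0.97).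

I follow the path upward. Where does the transition state lie? The transition state lies at 49% of the stretch of the path in which the bonds change. What do C5-O3 and S2-C4 look like at that point? 49% into the stretch of the path in which the bonds change, the electronic energy at B3LYP-D3(BJ)/def2-SVP in the gas phase stands at 34.4 kcal/mol above the minimum at the reactant end of the path; C5-O3 is 2.04 Å long (bond order 0.27), S2-C4 is 2.22 Å long (0.51).

How high is that saddle point? The calculation finds a barrier in electronic energy above the minimum at the reactant end of the path at B3LYP-D3(BJ)/def2-SVP in the gas phase that comes to 34.4 kcal/mol. Beside it stands a barrier in electronic energy above the minimum at the reactant end of the path at ωB97M-V/def2-TZVP//B3LYP-D3(BJ)/def2-SVP in the gas phase that comes to 42.5 kcal/mol.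

How far have the two breaking bonds come in bond order at the transition state? The two breaking bonds have made 62% of their change in bond order at the transition state, on average: by that measure (under 40% early, over 60% late) it is late; where it lies on the way, in per cent of the stretch, is another measure.

The path has a single stage.

I go on over the saddle point. I keep my eye on C5, O3, S2 and C4. 96% into the stretch of the path in which the bonds change, the electronic energy at B3LYP-D3(BJ)/def2-SVP in the gas phase stands at 20.4 kcal/mol above the minimum at the reactant end of the path; C5-O3 is 2.45 Å long (bond order 0.02), S2-C4 is 2.69 Å long (0.11). At 96% of that stretch the path is not yet at its end: the energy there lies 11.7 kcal/mol above the minimum at the product end of the path. The drawn step carries a reaction energy of 8.7 kcal/mol in electronic energy between the minima at the two ends of the path at B3LYP-D3(BJ)/def2-SVP in the gas phase. With the geometries unchanged, a better level, ωB97M-V/def2-TZVP, gives this step a reaction energy of +17.9 kcal/mol.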